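`COC(=O)[N:8]=[N+:7]=[N-:4].CC(=O)N[CH:5]=[CH2:3]>>COC(=O)[N:8]1[N:7]=[N:4][C@H:5](NC(C)=O)[CH2:3]1`

`COC(=O)[N:8]=[N+:7]=[N-:4].C[CH:5]=[CH2:3]>>COC(=O)[N:8]1[N:7]=[N:4][C@H:5](C)[CH2:3]1`

Taken from left to right as drawn, each of the two reactions is a 1,3-dipolar cycloaddition of an azide to an alkene.

One group is swapped between the two structures: the acetamido group on C5 of the acetamido member is a methyl group on C5 of the methyl member. On the left-hand side of each reaction stand two molecules: the same azide, its chain running N8, N7, N4, with a methoxycarbonyl group on N8, and an alkene whose double bond joins C3 and C5. C3 is the terminal methylene carbon. The swapped group is attached to C5 through its amide nitrogen in the acetamido member and through its carbon in the methyl member. On the right-hand side of each reaction stands one molecule, a five-membered ring of N8, N7, N4, C5 and C3. That ring has two bonds the left-hand side lacks: N8-C3 and N4-C5, both new. C3-C5 drops to a single bond, and N8-N7 drops to a single bond. Nothing is cut apart: every atom pair bonded on the left stays bonded on the right. On both sides the swapped group stands directly on an atom whose bonds change, and on the right-hand side that atom, C5, has N4 and C3 as its ring neighbours.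

Right-hand side less left-hand side, taken between the separate, relaxed molecules of the two sides: that is either member's reaction energy; structures are not part of the comparison: reactants and products are the gas-phase ones in both media; lower means further towards the negative; at 1.0 kcal/mol or less apart, two reaction energies are too close to call; only the medium changes; the reaction energies stay electronic and at B3LYP-D3(BJ)/def2-SVP. Taken in the gas phase, the reaction energy is -25.5 kcal/mol in the acetamido member's case and -30.3 kcal/mol in the methyl member's; the difference comes to 4.8 kcal/mol, and the lower value belongs to the methyl member. The reaction energies in a conductor-like polarizable continuum model of toluene are -26.6 kcal/mol (the acetamido member) and -31.8 kcal/mol (the methyl member): a difference of 5.2 kcal/mol, and the methyl member lies lower. The difference, the methyl member's reaction energy less the acetamido member's, is itself a reaction energy: that of a formal exchange, the methyl member's reaction run forwards and the acetamido member's run backwards. The shifts from the gas phase to the conductor-like model of toluene are -1.1 kcal/mol (the acetamido member) and -1.5 kcal/mol (the methyl member): the difference goes from -4.8 kcal/mol to -5.2 kcal/mol, a change of 0.4 kcal/mol. Within the class (837 counted pairs from 758 reactions), this change of medium shifts a reaction energy by 0.5 kcal/mol and the difference within a pair by 0.3 kcal/mol, median sizes; in eight pairs out of ten the difference changes by at most 0.7 kcal/mol; 574 pairs can be ranked in the gas phase, and in the conductor-like model of toluene the ranking is unchanged in 541, reversed in none and lost, as too close, in 33; this pair was itself counted for the class. Looking ahead to the next pair of this class, take the difference in the conductor-like model of toluene to be its value in the gas phase: within 0.7 kcal/mol of that value eight times out of ten; the lower member stays the lower in 541 of 574 pairs that can be ranked; for a single reaction energy the median shift is 0.5 kcal/mol: above a difference's 0.3 kcal/mol, yet under twice that; what is measured is the change of medium, not the error of the continuum model. For this pair the rule is off by 0.4 kcal/mol, a miss within the 0.7 kcal/mol that covers eight pairs in ten; the methyl member stays the lower member, in the gas phase and in the conductor-like model of toluene.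

How often such an estimate holds was counted on some computed cases of the class; for further cases it may hold less often.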